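In `CC(=O)[N-:2]/[N+:3](C)=[N:5]/C.CO/[CH:7]=[CH:4]/C>>CO[C@H:7]1[N:2](C(C)=O)[N:3](C)[N:5](C)[C@@H:4]1C` the bonds to be made are N5-C4 and N2-C7, while N5-N3 drops to a single bond, and C4-C7 drops to a single bond. The step drawn here, read from left to right, is a 1,3-dipolar cycloaddition of an azimine to an alkene.

The azimine `C/[N:5]=[N+:3](\C)[N-:2]C(C)=O` is a chain of three nitrogen atoms. N2, at one end, carries the formal negative charge and an acetyl group. N3, in the middle, carries the formal positive charge and a methyl group, and a drawn double bond joins it to N5. N5, at the other end, carries a methyl group. The N3-N2 link is drawn single in the azimine and single in the product.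

The alkene `C/[CH:4]=[CH:7]/OC` has its double bond between C7 and C4. C7 bears the methoxy group and one hydrogen, C4 the methyl group and one hydrogen, and the two groups stand trans across the double bond as drawn. The labels pair the ends of the two molecules: N5 meets C4, the carbon with the methyl group, and N2 meets C7, the carbon with the methoxy group. At the saddle point N2, N3, N5, C4 and C7 form a ring of five atoms, in an endo arrangement. Endo and exo go by the alkene's methyl group here, and not by its ether group.

The product `CO[C@@H:7]1[C@@H:4](C)[N:5](C)[N:3](C)[N:2]1C(C)=O` is a saturated five-membered ring of three nitrogen atoms and two carbon atoms, closed by the new bonds N5-C4 and N2-C7. Its formal charges are gone: N2 now bears the acetyl group in a neutral ring, N3 and N5 a methyl group each, and C7 and C4 are stereocentres bearing the methoxy and the methyl group.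

On geometries from B3LYP-D3(BJ)/def2-SVP throughout: electronic energies in the gas phase, with barriers from the separated molecules. This step's barrier reads 5.5 kcal/mol at B3LYP-D3(BJ)/def2-SVP and 14.2 kcal/mol at ωB97M-V/def2-TZVP, a move by +8.7 kcal/mol. The class's own record, 154 steps computed alike: a median move of +7.6 kcal/mol, eight of ten from +5.4 kcal/mol to +9.5 kcal/mol: this step lies inside that span. A next step of this class computed alike: its barrier at B3LYP-D3(BJ)/def2-SVP plus the class's median, give or take 2.2 kcal/mol, is what to expect at ωB97M-V/def2-TZVP: it held in eight of ten or more of these steps. Held against this step: the sum, 13.1 kcal/mol, lies 1.1 kcal/mol from the barrier at ωB97M-V/def2-TZVP, 14.2 kcal/mol: inside the allowance.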